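`Fc1ccc(-c2cc[n:5][c:8]([N:6]=[N+:7]=[N-:3])c2)cc1`

A: The azido group sits on C8 of the pyridine ring, and the ring nitrogen N5 is the next ring atom along from C8. The fluorophenyl group stands on the ring carbon para to N5, and neither N5 nor C8 carries it.

B: What does the whole step look like as drawn?

A: As drawn, the step is `Fc1ccc(-c2cc[n:5][c:8]([N:6]=[N+:7]=[N-:3])c2)cc1>>Fc1ccc(-c2cc[n:5]3[n:3][n:7][n:6][c:8]3c2)cc1`.

B: One molecule on each side, then. Where does the chain of the azido group run?

A: It runs from C8 to N6, on to N7, and out to the end atom N3. The drawn structure has a formal plus on N7 and a formal minus on N3.

B: And in the product?

A: N3 is bonded to N5. So the chain has closed onto the pyridine nitrogen, and N5, N3, N7, N6 and C8 make up a ring of five atoms. N7 stands between N6 and N3 on both sides of the arrow, and N6 is now a ring atom, bonded to C8 and N7.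

B: Is the ring of six still there?

A: Yes, the six-membered ring stays, and it shares N5 and C8 with the new ring. The product is a tetrazole ring fused to the pyridine ring, and it carries no formal charges.

B: So nothing leaves and nothing comes in?

A: Right: every atom of the reactant is in the product, and no bond to hydrogen is touched. The fluorophenyl group stays on its carbon.

B: Which bond is new, then?

A: N5-N3 is the one new bond. The azido group as drawn joins N6, N7 and N3 by two double bonds, and the product as drawn holds all three inside the ring.

B: How high is the barrier to that ring closure?

A: No structure was relaxed in a solvent: each number there rests on single points at the gas-phase geometries and is set against the gas phase; energies are electronic, at B3LYP-D3(BJ)/def2-SVP, the barrier counted from the minimum at the reactant end of the path; 0.5 kcal/mol or less counts as about the same. The calculation gives a barrier of 20.6 kcal/mol in the gas phase. In acetonitrile the conductor-like model lowers the barrier by 1.4 kcal/mol and SMD lowers it by 2.2 kcal/mol. In toluene the conductor-like model lowers the barrier by 0.7 kcal/mol and SMD lowers it by 1.4 kcal/mol.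

B: Of the two solvents in the conductor-like model, acetonitrile gives the lower barrier, by 0.7 kcal/mol.

A: The charges are IAO charges.

B: The labelled atoms are the ring nitrogen N5, the ring carbon C8 and the three azide nitrogens N6, N7 and N3; N5-N3 forms, C8-N6 gains double-bond character, N6-N7 as drawn loses double-bond character, and the order of N7-N3 changes as well.

A: At the transition state the labelled atoms bear 0.37 e less charge, signs aside, than at the reactant end of the path. Of every 100 steps computed alike whose labelled atoms bear over 0.10 e less charge, signs aside, at the transition state, acetonitrile in the conductor-like model lowers the barrier in 31, leaves it about the same in 36 and raises it in 33: this step is one of the 31 with the lower barrier; in SMD acetonitrile lowers this step's barrier.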